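`C/[N:4]=[CH:5]/[C:6](C#N)=[C:3](/C)[CH3:9]>>C[NH:4]/[CH:5]=[C:6](/C#N)[C:3](C)=[CH2:9]`

`CC(C)[C:6](/[CH:5]=[N:4]/C)=[C:3](\C)[CH3:9]>>CC(C)/[C:6](=[CH:5]/[NH:4]C)[C:3](C)=[CH2:9]`

Each of the two reactions drawn here, read from left to right, is a [1,5] sigmatropic shift of hydrogen from a methyl group, cis to the imine carbon and facing the lone pair of nitrogen, to the nitrogen of a 1-azadiene, giving a dienamine.

Same in both: the five-atom chain N4, C5, C6, C3, C9, and the hydrogen H9 at its far end. Each reactant is an imine. N4 carries a methyl group and a double bond to C5, C5 is joined to C6, and C6 has a double bond to C3. C3 carries two methyl groups; C9 is the carbon of one of them, and H9 sits on it.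

Bond changes, identical for the two members: H9-N4 forms and H9-C9 breaks. C5-N4 drops to a single bond, and so does C3-C6. C6-C5 rises to a double bond, and so does C9-C3.

The one thing changed is the group on C6: the cyano member has a cyano group there, the isopropyl member an isopropyl group. C6 is the middle atom of the chain, two bonds from N4 and two bonds from C9, the atoms that gain and lose H9. Its neighbours in the chain are C5 and C3.

Each product is a dienamine. N4 bears the former H9 and its methyl group, C5 and C6 share a double bond, C3 and C9 form a methylene end, and C3 keeps its other methyl group.

No lower barrier is named where the two lie within 1.0 kcal/mol; the two barriers have one kind of zero: the reactant at its lowest located minimum; no structure is optimised anew for the other kind of energy: geometries and harmonic frequencies are those of B3LYP-D3(BJ)/def2-SVP; all barriers here come from one level, B3LYP-D3(BJ)/def2-SVP, in the gas phase; a free energy here means 298.15 K and an ideal gas at 1 atm for every molecule.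

For the cyano member the barrier in electronic energy is 23.3 kcal/mol, for the isopropyl member it is 24.0 kcal/mol; at 0.7 kcal/mol apart the two are too close to call.

In free energy one finds a barrier of 20.9 kcal/mol for the cyano member and of 23.1 kcal/mol for the isopropyl member; between the two lies a gap of 2.2 kcal/mol, the cyano member being the lower.

With the change of the kind of energy the cyano member's barrier moves by -2.4 kcal/mol and the isopropyl member's by -0.9 kcal/mol; taken as the isopropyl member's barrier less the cyano member's, the gap is +0.7 kcal/mol in electronic energy and +2.2 kcal/mol in free energy, a move of 1.5 kcal/mol.

For the 59 pairs counted in this class, which 47 reactions make up, a gap moves by 0.4 kcal/mol in the median where a barrier moves by 1.9 kcal/mol (sizes alone), and by 0.9 kcal/mol or less in eight pairs of ten; the order that is called in electronic energy, in 44 pairs, stands in free energy in 44, is turned round in none and is too close to call in none; the count holds this pair too.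

As for a further pair of this class, carry the gap over from electronic energy to free energy unchanged and allow 0.9 kcal/mol, which covers eight cases of ten; a barrier by itself moves by 1.9 kcal/mol in the median, at least twice as far as a gap (0.4 kcal/mol); what is counted is how the change of the kind of energy carries through a pair, not the error of the harmonic treatment.

This pair's gap moves by 1.5 kcal/mol, beyond the 0.9 kcal/mol that eight of ten keep; in electronic energy the two are too close to call; in free energy the cyano member has the lower barrier.

How often such an estimate holds was counted on some computed cases of the class; for further cases it may hold less often.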